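The question is what barrier the step `C=[C:6](C)[NH:9]N.C/[N:8]=[CH:5]\N>>C=[C:6](C)[N:8](C)[C@H:5](N)[NH:9]N` has at each of two levels of theory, where it stands among the steps of its class, and what allowance that gives for a next step of the class.

Two bonds must be made and one broken: C5-N9 forms, N8-C6 forms, N9-C6 breaks; C5-N8, double in the reactant, drops to a single bond. A class means here the same pattern of bonds that form, break or change their order, between the same elements; its members are steps of two public data sets, computed anew.

One reactant is a hydrazine. Its N9 carries one hydrogen and a terminal amino group and is bonded to C6, the inner carbon of an isopropenyl group; C6 bears a methyl group and a double bond to a methylene carbon. The other reactant is a formamidine. Its C5 bears one hydrogen and an amino group and is double-bonded to N8, and N8 carries a methyl group. As drawn, that methyl group and the amino group on C5 stand cis across the double bond. The reacting atoms are thus two carbons and two nitrogens. The methylene carbon, both methyl groups and both amino groups carry none of the bonds that change, and no hydrogen changes its atom. At the saddle point the reacting atoms form a ring of four atoms: C5, N8, C6 and N9.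

The two molecules end as one, and the new links are those of C5 to N9 and of N8 to C6. C5 is now a saturated stereocentre bearing hydrogen, its amino group, N8 and N9. N8 is a tertiary amine nitrogen bearing its methyl group, C5 and C6. N9 bears hydrogen, its amino group and C5, and C6 keeps its methyl group and its double bond to the methylene carbon.

On geometries from B3LYP-D3(BJ)/def2-SVP throughout: electronic energies in the gas phase, with barriers from the separated molecules. Between B3LYP/def2-SVP and B3LYP-D3(BJ)/def2-SVP this step's barrier moves by -8.5 kcal/mol: from 61.7 kcal/mol to 53.2 kcal/mol. Eight of ten of the 106 steps of its class computed alike show a move between -8.1 kcal/mol and -5.1 kcal/mol, with a median of -6.7 kcal/mol: this step lies under the lower end of that span. A next step of this class computed alike: its barrier at B3LYP/def2-SVP plus the class's median, give or take 1.6 kcal/mol, is what to expect at B3LYP-D3(BJ)/def2-SVP: it held in eight of ten or more of these steps. For this step the sum is 55.0 kcal/mol and the barrier at B3LYP-D3(BJ)/def2-SVP 53.2 kcal/mol: 1.8 kcal/mol apart, outside the allowance; without the median added the miss is 8.5 kcal/mol; this step is itself among the 106 steps counted.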